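One group separates the two alkenes `[CH2:7]=[C:2](C)CC(=O)OC` and `[CH2:7]=[C:2](C)C(=O)CC`: on C2 the former carries a (methoxycarbonyl)methyl group, the latter a propanoyl group. Everything else in the two structures is identical, and the partner in both reactions is the diazo compound `CC(C)=[N+]=[N-]`.

Where does the group sit relative to the reacting atoms? The reactions as drawn are `C[C:1](C)=[N+:8]=[N-:9].COC(=O)C[C:2](C)=[CH2:7]>>COC(=O)C[C@@:2]1(C)[N:9]=[N:8][C:1](C)(C)[CH2:7]1` and `C[C:1](C)=[N+:8]=[N-:9].CCC(=O)[C:2](C)=[CH2:7]>>CCC(=O)[C@:2]1(C)[N:9]=[N:8][C:1](C)(C)[CH2:7]1`. In both, C1-C7 forms and N9-C2 forms, closing a five-membered ring. C1-N8 drops to a single bond, and C7-C2 drops to a single bond. C2 is thus an atom that gains a bond, and the group stands directly on it.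

How high is the barrier in each member? Energies are given in electronic energy at ωB97M-V/def2-TZVP//B3LYP-D3(BJ)/def2-SVP in the gas phase and a barrier is counted from the separated molecules, unless something else is named. For this pair, from the (methoxycarbonyl)methyl member to the propanoyl member the barrier in electronic energy above the separated molecules at ωB97M-V/def2-TZVP//B3LYP-D3(BJ)/def2-SVP in the gas phase goes down by 6.2 kcal/mol, from 11.6 kcal/mol to 5.4 kcal/mol.

How far has each new bond come at the transition state? By bond order is meant the Wiberg bond order in the IAO basis, by charge the IAO charge, at B3LYP-D3(BJ)/def2-SVP. The group stands on C2, and the next bond to ask about is N9-C2. Here the share of its change in bond order that N9-C2 has made at the transition state of the propanoyl member, 20%, is smaller than that at the transition state of the (methoxycarbonyl)methyl member, 27%. Within the propanoyl member, at the transition state of the propanoyl member, C1-C7 is further along than N9-C2. Then comes the other new bond, C1-C7, along with the atom C1 itself: the two members are about the same in the share of its change in bond order that C1-C7 has made and the charge on C1, all at the transition state. As for the place of the saddle point on the path, the transition state is early in both members.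

What charge sits on the two alkene carbons that receive the new bonds? On the carbon that carries the group, the charge on C2 at the transition state of the propanoyl member, -0.07 e, is more negative than that at the transition state of the (methoxycarbonyl)methyl member, 0.00 e. At the methylene end, the charge on C7 at the transition state of the (methoxycarbonyl)methyl member, -0.30 e, is more negative than that at the transition state of the propanoyl member, -0.26 e.

Where does the step end? For the two cyclic products `COC(=O)C[C@]1(C)CC(C)(C)N=N1` and `CCC(=O)[C@@]1(C)CC(C)(C)N=N1`, the reaction energy in electronic energy between the separate, relaxed molecules of the two sides at ωB97M-V/def2-TZVP//B3LYP-D3(BJ)/def2-SVP in the gas phase for the propanoyl member, -42.5 kcal/mol, is higher than that for the (methoxycarbonyl)methyl member, -45.1 kcal/mol.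

How do the two barriers look at the geometry's own level? The barrier in electronic energy above the separated molecules at B3LYP-D3(BJ)/def2-SVP in the gas phase for the propanoyl member, 1.5 kcal/mol, is lower than that for the (methoxycarbonyl)methyl member, 7.3 kcal/mol.

N9 is the nitrogen that bonds to C2, and the charge on N9 at the transition state of the (methoxycarbonyl)methyl member, -0.14 e, is more negative than that at the transition state of the propanoyl member, -0.10 e.

Does the charge on N9 at the transition state go along with the barrier in this pair?

In this pair the lower barrier in electronic energy above the separated molecules at ωB97M-V/def2-TZVP//B3LYP-D3(BJ)/def2-SVP in the gas phase goes with the less negative charge on N9 at the transition state.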